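`N#Cc1ccc(/[CH:8]=[CH:4]/[CH2:6][N:1]=[N+:7]=[N-:5])cc1>>N#Cc1ccc([C@H:8]([CH:4]=[CH2:6])[N:5]=[N+:7]=[N-:1])cc1`

`CC(C)(C)/[CH:8]=[CH:4]/[CH2:6][N:1]=[N+:7]=[N-:5]>>CC(C)(C)[C@@H:8]([CH:4]=[CH2:6])[N:5]=[N+:7]=[N-:1]`

Each of the two reactions drawn here, read from left to right, is a [3,3]-sigmatropic shift of an allylic azide (Winstein rearrangement).

The two structures differ at one place: the group on C8 is a 4-cyanophenyl ring in the 4-cyanophenyl member and a tert-butyl group in the tert-butyl member. The ring carries its cyano group at the position opposite its bond to C8. The rest of each reactant is the same chain. C6 is a methylene carbon that bears the azide through N1, the azide runs N1, N7, N5 with N5 at its free end, and C6 is joined to C4, which is double-bonded to C8. In both reactions N5-C8 forms and N1-C6 breaks. In the same step C4-C8 drops to a single bond and C6-C4 rises to a double bond. The changed group stands directly on C8, an atom that gains a bond, and two bonds away from C6, the atom that gives one up. Each product is an azide in which C8 carries a hydrogen, the azide through N5, the group of its member, and a vinyl group made up of C4 and C6; N1 is now the free end of the azide.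

Both members' barriers are counted from the reactant at its lowest located minimum; gaps of 1.0 kcal/mol or less are left uncalled; every barrier below is an electronic energy in the gas phase; both levels are asked on one set of geometries, optimised at B3LYP-D3(BJ)/def2-SVP.

At B3LYP-D3(BJ)/def2-SVP the calculation gives 25.9 kcal/mol for the 4-cyanophenyl member and 23.5 kcal/mol for the tert-butyl member, a gap of 2.4 kcal/mol with the tert-butyl member as the lower.

For the 4-cyanophenyl member the barrier at B3LYP-D3(BJ)/def2-TZVP is 23.5 kcal/mol, for the tert-butyl member it is 22.0 kcal/mol; the tert-butyl member's is the lower by 1.5 kcal/mol.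

The barriers move by -2.4 kcal/mol for the 4-cyanophenyl member and by -1.5 kcal/mol for the tert-butyl member between B3LYP-D3(BJ)/def2-SVP and B3LYP-D3(BJ)/def2-TZVP; taken as the tert-butyl member's barrier less the 4-cyanophenyl member's, the gap is -2.4 kcal/mol at B3LYP-D3(BJ)/def2-SVP and -1.5 kcal/mol at B3LYP-D3(BJ)/def2-TZVP, a move of 0.9 kcal/mol.

With 106 pairs of 82 reactions of this class counted, a barrier's move has a median size of 2.3 kcal/mol, a gap's move one of 0.4 kcal/mol, and eight of ten gaps move by no more than 0.9 kcal/mol; where the gap is called at B3LYP-D3(BJ)/def2-SVP, in 92 pairs, the order holds at B3LYP-D3(BJ)/def2-TZVP in 86, turns in none and is too close to call in 6; this pair is among those counted.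

If a further pair of this class is in question, what the gap is at B3LYP-D3(BJ)/def2-SVP serves as the estimate at B3LYP-D3(BJ)/def2-TZVP, and 0.9 kcal/mol is what eight of ten keep within; a barrier by itself moves by 2.3 kcal/mol in the median, at least twice as far as a gap (0.4 kcal/mol); the 0.9 kcal/mol comes from the spread of the gaps' moves and holds nothing of the error of either level.

Here the gap moves by 0.9 kcal/mol and so lies within the 0.9 kcal/mol that eight of ten keep; and the order stands: the lower barrier is the tert-butyl member's at B3LYP-D3(BJ)/def2-SVP and at B3LYP-D3(BJ)/def2-TZVP.

How often such an estimate holds was counted on some computed cases of the class; for further cases it may hold less often.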